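Read from the structures alone, the reaction `C[C:1](C)([CH3:8])[C@@:7](C)(N)[CH:3]=O>>C[C:1](C)=[C:7](C)N.O=[CH:3][CH3:8]` centres on two neighbouring carbons, neither of which carries a hydrogen. C1 bears three methyl groups, one of them C8, and is bonded to C7. C7 bears a methyl group, an amino group and the aldehyde carbon C3, which holds the carbonyl oxygen and one hydrogen. The two products as drawn are `C[C:1](C)=[C:7](C)N`, in which C1 and C7 are joined by a double bond and C7 keeps its amino and methyl groups, and `[CH3:8][CH:3]=O`, in which C8 has become the methyl group on C3. One bond forms and two break: C8-C3 forms, C7-C3 breaks and C1-C8 breaks, while C7-C1 rises to a double bond. The reacting atoms C8, C1, C7 and C3 make up a ring of four atoms at the transition state. The drawn structures fix which bonds must change. They fix neither the sequence of those changes nor their cost, and these are the matters to be examined in this case.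

What would one expect from the structures alone? The forecaster reasoned that a methyl group would bridge two carbons poorly in so tight a ring. It reasoned that the carbon-carbon bond to be broken would be strong. Both features should push the barrier up. On the staging, the forecaster argued that the lone pair of the amino group on C7 would push electron density toward C7 as C7-C3 stretched. It thought that this should make the early loosening of that bond cheap. The forecaster reasoned that C3 would become a good acceptor for the methyl group only once C7-C3 had weakened. It assumed that the carbonyl would need some radical or carbanionic character by then. It concluded that C8-C3 would form later in a second distinct phase on the descent. It pictured a path that would run in two stages through a single transition state. The forecaster pictured C7-C3 as stretched at the transition state and C8-C3 as an incipient contact. It judged that such a structure would lie near the middle of the path.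

The calculation allows these matters to be followed along the path itself. Energies are given in electronic energy at B3LYP-D3(BJ)/def2-SVP in the gas phase, unless something else is named, and a barrier is counted from the minimum at the reactant end of the path. The charges are IAO charges and the bond orders are of Wiberg's kind, in the IAO basis. Three bonds describe the reacting core, and each is given with its length and its bond order. The atom to watch on the way up is C8, bonded to C1 in the reactant and bonded to C3 in the product. In the calculation, at 25% of the stretch of the path in which the bonds change the electronic energy at B3LYP-D3(BJ)/def2-SVP in the gas phase is 63.5 kcal/mol above the minimum at the reactant end of the path, with C8-C3 at 2.16 Å (bond order 0.20), C7-C3 at 1.54 Å (0.90), C1-C8 at 2.13 Å (0.68).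

The saddle point is the next place to look. Where does the transition state lie? The transition state lies at 46% of the stretch of the path in which the bonds change. How high does it stand? The calculation assigns it a barrier of 76.2 kcal/mol in electronic energy above the minimum at the reactant end of the path at B3LYP-D3(BJ)/def2-SVP in the gas phase. Beside this stands a barrier of 80.2 kcal/mol in electronic energy above the minimum at the reactant end of the path at ωB97M-V/def2-TZVP//B3LYP-D3(BJ)/def2-SVP in the gas phase. With respect to height, the blind forecast of 65.0 kcal/mol for the barrier in electronic energy above the minimum at the reactant end of the path at B3LYP-D3(BJ)/def2-SVP in the gas phase lies 11.2 kcal/mol under the calculated value. The blind forecast that the transition state would be central holds: judged by how far the bond changes have come, the transition state is central.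

The bonds can now be set against one another at this saddle point. At the transition state, C7-C3 is less advanced than C8-C3, and at the transition state, C1-C8 is further along than C7-C3.

Do the bonds change together or one after the other? C1-C8 reaches half of its change at 36% of the stretch of the path in which the bonds change, and C8-C3 reaches half of its change at 44% of that stretch. C7-C3 reaches half of its change at 68% of that stretch. Along the path C7-C3 lags behind C1-C8. Concerning the sequence of the two bonds at C3, the blind forecast that C7-C3 would change before C8-C3 along the path does not hold: along the path C7-C3 lags behind C8-C3. For the shape of the path as a whole, the forecast that the path would run in two stages does not hold: along the path the bonds change in one stage.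

What remains to inspect is the far end of the stretch, and the pair to read there is C7 and C3, the carbon bearing the amino group and the carbonyl carbon. On the computed path, at 100% of the stretch of the path in which the bonds change the electronic energy at B3LYP-D3(BJ)/def2-SVP in the gas phase is 27.7 kcal/mol above the minimum at the reactant end of the path, with C8-C3 at 1.52 Å (bond order 1.00), C7-C3 at 2.26 Å (0.13), C1-C8 at 2.64 Å (0.01). At 100% of that stretch the path is not yet at its end: the energy there lies 18.3 kcal/mol above the minimum at the product end of the path. The step has a reaction energy in electronic energy between the minima at the two ends of the path at B3LYP-D3(BJ)/def2-SVP in the gas phase that comes to 9.4 kcal/mol.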